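`c1(ccc(Cc2nn3c([n:6][c:7](-[c:8]4[cH:4]cc(Cl)c[c:9]4[Cl:5])[c:2]3[S:1]C#N)s2)cc1)Cl`

Beside the moving bond stand a thiocyanate group on the five-membered ring and a chlorine on the benzene ring. That bond, C7-C8, joins these two rings, and the five-membered ring is fused to a second five-membered ring that carries a chlorobenzyl group on its outer edge. The molecule is drawn here: `c1(ccc(Cc2nn3c([n:6][c:7](-[c:8]4[cH:4]cc(Cl)c[c:9]4[Cl:5])[c:2]3[S:1]C#N)s2)cc1)Cl`. No bond forms or breaks: this is a rotation around the bond between two aromatic rings, through the flat form. Of the four atoms beside the axis, N6 is bare, C2 bears a sulfur substituent, C4 bears a hydrogen and C9 bears a chlorine. The source of the geometries and energies is a neural network potential named OrbMol v2. In the flat form C2 lines up with C4, and N6 with C9. A second flat form, C2 beside C9, was left out.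

The forecaster, working from the drawing alone, placed the chlorine at rest on the nitrogen side, away from the sulfur, reasoning that chlorine facing sulfur would be far worse. It still held that the rings could not lie flat, with the chlorine repelling the nitrogen lone pair and H4 pressing against the large sulfur. The wider exterior angles of a five-membered ring were taken to relieve part of this strain, and some conjugation between the rings was thought to favour partial flattening, which led it to a twist somewhat short of perpendicular. Passage through the flat form, it reasoned, forced both contacts at once. The cyano arm could stand out of the ring plane, leaving only the sulfur itself against H4, while the angles could splay outward and regained conjugation could repay part of the cost. It priced the contact of chlorine with nitrogen and that of hydrogen with sulfur as roughly equal shares, the second perhaps the dearer, and added electrostatic repulsion to arrive at a moderate barrier.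

Numbers mean gas-phase electronic energy, counted from the starting form. The energy profile holds a climb of 6.6 kcal/mol to the saddle point. The path started from one starting conformer. The guess for the barrier, 6.0 kcal/mol, came out 0.6 kcal/mol too low. End minus start comes to 0.8 kcal/mol, and the two count as level.

The geometry follows the same path. Before the turn the twist about C7-C8 is about 60°, at the saddle point 0°, after the turn about 65°. The forecast of 55° for the twist at the start was about 5° too narrow. The dihedral angle C2-C7-C8-C9 is 180° in the transition structure. Two contacts mark the passage. At the transition state, where C2 meets C4, S1···H4 is down to 2.47 Å. Where N6 passes C9, N6···Cl5 closes to 2.88 Å in the transition structure. The bond and an angle at the axis complete the account. Before the turn C7-C8 is 1.47 Å, at the transition state 1.48 Å, after the turn 1.47 Å. The angle C7-C8-C4 goes from 120° before the turn to 119° at the transition state and to 120° after the turn. The potential mimics ωB97M-V with def2-TZVPD.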